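`COC(=O)[C:3](C)=[N+:7]=[N-:6].COC(OC)[C:8]#[CH:2]`

How do I walk through this step from the structures, and how high is its barrier?

Begin with the ring of five atoms in which the bonds change: C3, N7, N6, C8 and C2, as drawn in `COC(=O)[C:3](C)=[N+:7]=[N-:6].COC(OC)[C:8]#[CH:2]>>COC(=O)[C@@:3]1(C)[N:7]=[N:6][C:8](C(OC)OC)=[CH:2]1`. As drawn, from left to right, this step is a 1,3-dipolar cycloaddition of a diazo compound to an alkyne. Partner A is `COC(=O)[C:3](C)=[N+:7]=[N-:6]`, which bears C3, N6 and N7, and partner B is `[CH:2]#[C:8]C(OC)OC`, which bears C2 and C8.

Now read the drawing. C3 carries a methyl group and the ester group, and it is bonded to N7, which is bonded to N6 at the end of the chain. C8 carries the carbon with two methoxy groups, and C2 carries a hydrogen at the end of the triple bond. In the product C3 is bonded to C2 and N6 to C8, so a ring closes: C3-C2 forms and N6-C8 forms. C3-N7 drops to a single bond, and C2-C8, drawn triple in partner B, is drawn double in the ring. N7-N6 is drawn double on both sides. C3 ends with four single bonds, to the ester carbon, the methyl carbon, N7 and C2.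

That leaves some open questions. What does the structure look like where the two partners meet, does charge pass between them, and how high is the climb?

Take the lengths. The saddle point of the calculation, which has a single imaginary frequency of 461i cm-1, shows lengths of 2.21 Å for C3-C2 and 2.26 Å for N6-C8 at the transition state. The closed ring has C3-C2 measuring 1.49 Å at the product end of the path and N6-C8 measuring 1.43 Å.

One word on terms: by bond order is meant the Wiberg bond order in the IAO basis, by charge the IAO charge, at B3LYP-D3(BJ)/def2-SVP. How far has each new bond come at the saddle point? The bond order of C3-C2 at the transition state, 0.31, and that of N6-C8, 0.27, are about the same. The two forming bonds have made 28% of their change in bond order on average at the transition state. The structure has a synchronicity of 0.90 at the transition state. The bonds already drawn in the partners stand at a C3-N7 bond order of 1.23 at the transition state, a C2-C8 bond order of 2.54 and an N7-N6 bond order of 2.30. Where does this place the saddle point between the two ends? This is an early transition state, and along the path the bonds change in one stage.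

Does charge pass between the partners, and in which direction? Partner A has given up 0.08 e of charge at the transition state, and partner B has taken up 0.08 e of charge at the transition state. On C3 the calculation has -0.11 e on C3 at the reactant end of the path and -0.01 e on C3 at the transition state.

Now for the climb and the end point of the step. The setting, unless another is named: electronic energy, ωB97M-V/def2-TZVP//B3LYP-D3(BJ)/def2-SVP, the gas phase, with a barrier measured from the separated molecules. The climb to the saddle point comes out as a 15.5 kcal/mol barrier at ωB97M-V/def2-TZVP//B3LYP-D3(BJ)/def2-SVP in the gas phase, in electronic energy, above the separated molecules. The step ends with a reaction energy of -50.7 kcal/mol at ωB97M-V/def2-TZVP//B3LYP-D3(BJ)/def2-SVP in the gas phase, in electronic energy, between the separate, relaxed molecules of the two sides.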